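In `N#C[C:8]1=[C:7](C#N)[C@@H:10]2[CH2:2][CH2:1][C@H:11]1[CH:6]=[C:9]2C1CC1>>N#C[c:8]1[c:7](C#N)[cH:10][c:9](C2CC2)[cH:6][cH:11]1.[CH2:2]=[CH2:1]`, cyano groups sit on C7 and C8, the two carbons of one double bond, and a cyclopropyl group sits on C9, one end of the other double bond, whose other end C6 bears a hydrogen. These four alkene carbons flank the two reacting ring carbons: C10 is bonded to C7 and C9, C11 to C8 and C6, and each of the two bears one hydrogen. A third link between C10 and C11 is the chain of the two methylene groups C2 and C1, attached to C10 through C2 and to C11 through C1. In the reaction, C10-C2 and C11-C1 break, two bonds in all, and no bond forms between atoms that were apart. The released chain leaves as ethene, in which C1-C2 rises to a double bond. The ring that holds C10, C11 and the four alkene carbons becomes a benzene ring, in which C10 and C11 each bear a hydrogen as their one substituent outside the ring. This reaction's class has a card (the numbers of one class's reactions, counted together), which rests on 34 reactions of our own computing; each is, as drawn, a retro-Diels-Alder loss of an alkene from a bicyclooctadiene to an arene; they all start from a bicyclooctadiene with cyano groups on both carbons of one double bond and a group on the other double bond. The level is ωB97M-V/def2-TZVP//B3LYP-D3(BJ)/def2-SVP in the gas phase, the energies are electronic, and a barrier counts from the minimum at the reactant end of the path. 36.8 kcal/mol is the card's median barrier, and 36.2 kcal/mol to 37.2 kcal/mol holds eight of ten of its barriers. With each member left out in turn, the median of the others misses its barrier by 0.4 kcal/mol on the mean and comes within two kcal/mol for 100% of them. Made without this reaction, the estimate is 36.8 kcal/mol. Computed for this reaction itself, the barrier is 36.9 kcal/mol. That lies inside the span of the card's middle eight tenths. Estimate and calculation lie 0.1 kcal/mol apart, the estimate too low; on the mean the card errs by 0.4 kcal/mol, so this miss is the smaller. The card tells the two breaking bonds by their length: in each of its reactions the shorter one and the longer one; at the saddle point, the card has the shorter breaking bond (C10-C2 here) between 2.08 Å and 2.11 Å in eight of ten reactions and estimates 2.10 Å; calculated: 2.10 Å; the card has the longer breaking bond (C11-C1 here) between 2.12 Å and 2.16 Å in eight of ten reactions and estimates 2.13 Å; calculated: 2.13 Å.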